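The structures of `COC(=O)[C:6]#[N+:2][N-:4]C.Cl[C:5]#[CH:9]>>COC(=O)[c:6]1[n:2][n:4](C)[c:5](Cl)[cH:9]1` carry a methyl ester group on C6, a methyl group on N4, a chlorine atom on C5 and a hydrogen atom on C9, while N2 bears no group on either side. As drawn, from left to right, this step is a 1,3-dipolar cycloaddition of a nitrile imine to an alkyne. The first molecule on the left, `C[N-:4][N+:2]#[C:6]C(=O)OC`, is an open chain of three reacting atoms: C6 is triple-bonded to N2, and N2 is singly bonded to N4. N2 carries a formal positive charge and N4 a formal negative charge. The second molecule on the left, `[CH:9]#[C:5]Cl`, is chloroethyne, with C5 and C9 joined by a triple bond. The right side holds one neutral molecule, `COC(=O)[c:6]1[cH:9][c:5](Cl)[n:4](C)[n:2]1`, a pyrazole whose five ring atoms run C6, N2, N4, C5, C9. Two bonds are new: C6-C9 forms, and N4-C5 forms. On the right side, C6 and N2 are ring neighbours, and so are C9 and C5; neither pair stays triple-bonded. The formal charges on N2 and N4 are gone. In the ring as drawn, the chlorine atom and the methyl group stand on neighbouring atoms, and so do the ester group and the hydrogen atom. The comparison is of electronic energies in the gas phase; a reaction energy is the difference between the separate, relaxed molecules of the two sides; one set of geometries, optimised at B3LYP-D3(BJ)/def2-SVP, serves both levels. At M06-2X/def2-TZVP this step's reaction energy is -116.9 kcal/mol; at ωB97M-V/def2-TZVP it is -121.1 kcal/mol: the reaction energy shifts by -4.2 kcal/mol. Over 384 counted steps of this class, the shift has its median at -4.0 kcal/mol; -5.1 kcal/mol to -3.1 kcal/mol holds eight of ten; this step is among those counted and lies inside that span. Given a further step of the class, take 4.0 kcal/mol off its reaction energy at M06-2X/def2-TZVP to estimate the one at ωB97M-V/def2-TZVP, with a margin of 1.1 kcal/mol, that span's farthest reach from its median; the margin is on the shift between the two levels alone, not on how accurate either level is. For this step the rule yields -116.9 kcal/mol less 4.0 kcal/mol, that is -120.9 kcal/mol, against -121.1 kcal/mol at ωB97M-V/def2-TZVP; the difference, 0.2 kcal/mol, is inside the margin.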